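Exam question: take the reaction `CC(=O)[N-:7]/[N+:2](C)=[N:9]/C.N#C[C:8](C#N)=[CH2:5]>>CC(=O)[N:7]1[N:2](C)[N:9](C)[C:8](C#N)(C#N)[CH2:5]1` from its starting structures to its ring product and state where the transition state lies and in what sequence the new bonds appear.

Answer: two bonds have to be made. N9-C8 forms between the terminal nitrogen bearing a methyl group and the carbon bearing both cyano groups, and N7-C5 forms between the nitrogen bearing the acetyl group and the methylene end. The drawn double bonds N9-N2 and C8-C5 each drop to a single bond. In `C/[N:9]=[N+:2](\C)[N-:7]C(C)=O`, N7 carries the acetyl group and the formal negative charge, N2 carries a methyl group and the formal positive charge, and N9 carries the second methyl group. In `[CH2:5]=[C:8](C#N)C#N`, C8 bears the two cyano groups and C5 is the methylene end. The product `CC(=O)[N:7]1[CH2:5][C:8](C#N)(C#N)[N:9](C)[N:2]1C` holds a five-membered ring with three nitrogen atoms in a row. The acetyl group stays on N7, N2 and N9 each keep a methyl group, and C8 keeps both cyano groups. The step drawn here, read from left to right, is a 1,3-dipolar cycloaddition of an azimine to an alkene.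

Two things stay open: the place of the transition state on the path and the sequence of the bond changes. Along the path, unless something else is named, an energy here is an electronic energy at B3LYP-D3(BJ)/def2-SVP in the gas phase and a barrier is counted from the complex of the two partners. For the bonds, bond orders are Wiberg bond orders in the IAO basis.

The pairs to look at are N9 with C8 and N7 with C5. 2% into the stretch of the path in which the bonds change, the electronic energy at B3LYP-D3(BJ)/def2-SVP in the gas phase stands at 1.5 kcal/mol above the complex of the two partners; N9-C8 is 2.85 Å long (bond order 0.04), N7-C5 is 2.40 Å long (0.14).

Where does the transition state lie? The transition state lies at 26% of the stretch of the path in which the bonds change. How high is the climb to it? The calculation gives a barrier of 5.3 kcal/mol in electronic energy above the complex of the two partners at B3LYP-D3(BJ)/def2-SVP in the gas phase. Right beside it stands a barrier of 8.1 kcal/mol in electronic energy above the complex of the two partners at ωB97M-V/def2-TZVP//B3LYP-D3(BJ)/def2-SVP in the gas phase. In the saddle-point structure, N7-C5 and N9-C8 are the bonds to read once more. 26% into the stretch of the path in which the bonds change, the electronic energy at B3LYP-D3(BJ)/def2-SVP in the gas phase stands at 5.3 kcal/mol above the complex of the two partners; N9-C8 is 2.66 Å long (bond order 0.15), N7-C5 is 1.93 Å long (0.47).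

At 26% of that stretch the path is not yet at its end: the energy there lies 28.2 kcal/mol above the minimum at the product end of the path. The step has a reaction energy that comes to -22.9 kcal/mol in electronic energy between the minima at the two ends of the path at B3LYP-D3(BJ)/def2-SVP in the gas phase.

At the transition state, N9-C8 is less advanced than N7-C5. How far have the two forming bonds got on average at that point? At the transition state the two forming bonds stand, on average, at 29% of their change in bond order; under 40% counts as early and over 60% as late, so it is early; the per cent of the stretch measures something else, the place on the way.

Do N7-C5 and N9-C8 change together or one after the other? Along the path N7-C5 changes before N9-C8. Where does each bond reach the middle of its change? N7-C5 reaches half of its change at 29% of the stretch of the path in which the bonds change, and N9-C8 reaches half of its change at 74% of that stretch. For the path as a whole, the path runs in two stages through a single transition state, with no minimum between them.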